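I read the drawing of the 2-furyl member: `CC(=O)N[c:4]1o[cH:8][cH:9][cH:2]1.c1coc(C[CH:3]=[O:6])c1>>CC(=O)N[C@@:4]12O[C@@H:8]([CH:9]=[CH:2]1)[O:6][C@@H:3]2Cc1ccco1`. The acetamido group sits on C4 of the furan ring. C8 is the other carbon beside the ring oxygen. C3 is the aldehyde carbon and O6 is its oxygen. Two bonds must form: C4-C3 and C8-O6. C3-O6 drops to a single bond. C2-C9 rises to a double bond.

Now the other member: `CC(=O)N[c:4]1o[cH:8][cH:9][cH:2]1.COC(=O)OC[CH:3]=[O:6]>>COC(=O)OC[C@H:3]1[C@@:4]2(NC(C)=O)O[C@H:8]([CH:9]=[CH:2]2)[O:6]1`. The furan partner stays `CC(=O)Nc1ccco1`. I look for the one change. It is on the aldehyde. C3 carries a methylene carbon in both members. That carbon bears the 2-furyl group in one and the methoxycarbonyloxy group in the other. The changed group therefore sits on the atom next to C3, and C3 gains a bond.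

The forecaster reasoned that the barrier would depend mainly on how electrophilic the aldehyde carbonyl was. The forecaster judged that the furan ring would do nothing to polarize the carbonyl. The carbonate oxygen should withdraw electron density through the single carbon. That should make C3 a better partner for C4, which the forecaster mistook for the nucleophilic end of the diene (in this acetamidofuran, that end is C8). The forecaster expected the intervening methylene to weaken the effect. The forecaster expected the methoxycarbonyloxy member to have the lower barrier and put a figure on the gap.

I settle the convention: unless something else is named, barriers are counted from the separated molecules and given in electronic energy, in the gas phase, at ωB97M-V/def2-TZVP//B3LYP-D3(BJ)/def2-SVP. The members are compared by their exo transition states, and the endo ones are left out. The blind forecast that the methoxycarbonyloxy member would have the lower barrier holds: the barrier in electronic energy above the separated molecules at ωB97M-V/def2-TZVP//B3LYP-D3(BJ)/def2-SVP in the gas phase for the methoxycarbonyloxy member, 20.1 kcal/mol, is lower than that for the 2-furyl member, 21.8 kcal/mol. On the size of the gap, the blind forecast of 1.5 kcal/mol for the gap by which the methoxycarbonyloxy member would lie below the other, both barriers taken in electronic energy above the separated molecules at ωB97M-V/def2-TZVP//B3LYP-D3(BJ)/def2-SVP in the gas phase, came out 0.2 kcal/mol too small, which counts as a hit. Now the step from one member to the other: the barrier in electronic energy above the separated molecules at ωB97M-V/def2-TZVP//B3LYP-D3(BJ)/def2-SVP in the gas phase of the methoxycarbonyloxy member lies 1.7 kcal/mol below that of the 2-furyl member.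

I turn to the transition states. C3 is the reacting atom nearest the change. I ask about C4-C3, then C8-O6. I fix the meaning of my terms: bond orders are Wiberg bond orders in the IAO basis, at B3LYP-D3(BJ)/def2-SVP. At the transition state of the 2-furyl member, C8-O6 is less advanced than C4-C3. At the transition state of the methoxycarbonyloxy member, C8-O6 is less advanced than C4-C3. I set the two members side by side: the two members are about the same in the mean share of their change in bond order that the two forming bonds have made, the share of its change in bond order that C4-C3 has made, the share of its change in bond order that C8-O6 has made and the synchronicity, all at the transition state. On the place along the path, the transition state is central in both members.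

I go on to where the step ends: the reaction energy in electronic energy between the separate, relaxed molecules of the two sides at ωB97M-V/def2-TZVP//B3LYP-D3(BJ)/def2-SVP in the gas phase for the methoxycarbonyloxy member, -4.7 kcal/mol, is lower than that for the 2-furyl member, -2.3 kcal/mol. One last look at the barriers: the barrier in electronic energy above the separated molecules at B3LYP-D3(BJ)/def2-SVP in the gas phase for the methoxycarbonyloxy member, 17.1 kcal/mol, is lower than that for the 2-furyl member, 19.8 kcal/mol.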